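`CC(C)C[C:8]1=[C:1](C(F)(F)F)[N:4](C)[C:2](=[O:9])[C:3]1=O`

The starting material is a five-membered ring with two carbonyl groups side by side. N4 carries a methyl group and sits next to C1, which carries the trifluoromethyl group. C8 carries the isobutyl group and stands between C1 and C3. C2, with its oxygen O9, stands between N4 and C3. The step as drawn is `CC(C)C[C:8]1=[C:1](C(F)(F)F)[N:4](C)[C:2](=[O:9])[C:3]1=O>>CC(C)C[C:8](/[C:1](C(F)(F)F)=[N:4]/C)=[C:3]=O.[C-:2]#[O+:9]`. The step drawn here, read from left to right, is a loss of carbon monoxide from a pyrrole-2,3-dione to an imidoylketene.

Two bonds break, N4-C2 and C2-C3, so C2 leaves with O9. N4-C1 rises to a double bond, C3-C8 rises to a double bond, C2-O9 rises to a triple bond, and C8-C1 drops to a single bond.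

From the structures one would expect C2-C3 to be the weak point, since it joins two carbonyl carbons. The forecaster reasoned that the lone pair on N4 would strengthen the amide bond N4-C2 and let it hold on longer. C2-C3 should stretch first and N4-C2 should follow. The forecaster pictured a path in two stages: carbon-carbon cleavage in the first and nitrogen-carbon cleavage with ketene formation in the second. The forecaster expected a late transition state because two bonds would have to break while the gain from the carbon monoxide and the new conjugated chain would arrive only at the end. The forecaster argued that a loss of this kind would need heating and guessed a barrier to match.

Now to the numbers. What follows is electronic energy at B3LYP-D3(BJ)/def2-SVP in the gas phase wherever nothing else is named, with each barrier counted from the minimum at the reactant end of the path. The bond orders are of Wiberg's kind, in the IAO basis. For N4-C2 and C2-C3, at 24% of the stretch of the path in which the bonds change the electronic energy at B3LYP-D3(BJ)/def2-SVP in the gas phase is 33.8 kcal/mol above the minimum at the reactant end of the path, with N4-C2 at 1.67 Å (bond order 0.78), C2-C3 at 1.89 Å (0.65).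

Do N4-C2 and C2-C3 change one after the other? The blind forecast that C2-C3 would change before N4-C2 along the path stays open: the calculation does not settle it. On the shape of the path, the forecast that the path would run in two stages does not hold: the path runs in one stage.

Where does the transition state lie? The transition state comes at 57% of the stretch of the path in which the bonds change. The blind forecast that the transition state would be late holds: the two breaking bonds have made 75% of their change in bond order at the transition state, on average: by that measure (under 40% early, over 60% late) it is late; where it lies on the way, in per cent of the stretch, is another measure.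

How high is the climb? The calculation gives a barrier of 49.0 kcal/mol in electronic energy above the minimum at the reactant end of the path at ωB97M-V/def2-TZVP//B3LYP-D3(BJ)/def2-SVP in the gas phase. The path itself has a barrier of 51.2 kcal/mol in electronic energy above the minimum at the reactant end of the path at B3LYP-D3(BJ)/def2-SVP in the gas phase. The blind forecast of 38.0 kcal/mol for the barrier in electronic energy above the minimum at the reactant end of the path at B3LYP-D3(BJ)/def2-SVP in the gas phase lies 13.2 kcal/mol under the calculated value.

For N4-C2 and C2-C3 beyond the transition state, at 74% of the stretch of the path in which the bonds change the electronic energy at B3LYP-D3(BJ)/def2-SVP in the gas phase is 50.0 kcal/mol above the minimum at the reactant end of the path, with N4-C2 at 2.30 Å (bond order 0.18), C2-C3 at 2.50 Å (0.10). At 74% of that stretch the path is not yet at its end: the energy there lies 8.3 kcal/mol above the minimum at the product end of the path. The step as drawn comes with a reaction energy of 41.7 kcal/mol in electronic energy between the minima at the two ends of the path at B3LYP-D3(BJ)/def2-SVP in the gas phase. B3LYP-D3(BJ)/def2-SVP puts this step's reaction energy too high: on the same geometries ωB97M-V/def2-TZVP gives +32.8 kcal/mol.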